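`C[SiH:1](C)[C@@H:8]1[CH:7]=[CH:5][CH:2]=[C:4]1CC#N`

Look at the five-membered ring with me. C8 is the one ring carbon with no double bond, and it carries a hydrogen and the dimethylsilyl group, whose silicon is Si1. On one side of C8 stands C7, which bears only a hydrogen. On the other side stands C4, which bears the cyanomethyl group. Here is the step as drawn: `C[SiH:1](C)[C@@H:8]1[CH:7]=[CH:5][CH:2]=[C:4]1CC#N>>C[SiH:1](C)[C@H:7]1[CH:8]=[C:4](CC#N)[CH:2]=[CH:5]1`.

As drawn, from left to right, this step is a [1,5]-sigmatropic shift of a silyl group around a cyclopentadiene ring.

Which bonds must change? Si1-C7 forms and Si1-C8 breaks. In the ring, C8-C4 rises to a double bond and C5-C2 rises to a double bond. C7-C5 drops to a single bond, and C2-C4 drops to a single bond. The cyanomethyl group stays on C4 throughout, and the silyl group ends up on C7.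

So what is open? How high is the saddle point between these two structures? How far does that number differ from level to level? And which side of the step lies lower in energy at each level? You have three levels to keep apart. The saddle point and the minima on both sides were optimised at B3LYP-D3(BJ)/def2-SVP, and each other level is a single point on those structures.

One convention comes before any energy: what follows is electronic energy at B3LYP-D3(BJ)/def2-SVP in the gas phase wherever nothing else is named, with each barrier counted from the reactant at its lowest located minimum.

Take M06-2X/def2-TZVP now. What does it do to the barrier? In electronic energy in the gas phase, the change from B3LYP-D3(BJ)/def2-SVP to M06-2X/def2-TZVP//B3LYP-D3(BJ)/def2-SVP lowers the barrier, counted from the reactant at its lowest located minimum, by 2.9 kcal/mol.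

And the barriers themselves? Keeping the structures of the saddle point and of the minima on both sides as B3LYP-D3(BJ)/def2-SVP gave them, the barrier in electronic energy above the reactant at its lowest located minimum in the gas phase is 14.7 kcal/mol at B3LYP-D3(BJ)/def2-SVP, 13.7 kcal/mol at B3LYP/def2-SVP and 11.7 kcal/mol at M06-2X/def2-TZVP.

Now compare the two sides of the step, reactant and product. You start from the level of the geometry, with a reaction energy of 0.6 kcal/mol in electronic energy between the separate, relaxed molecules of the two sides at B3LYP-D3(BJ)/def2-SVP in the gas phase. Beside it you can place a reaction energy of -1.1 kcal/mol in electronic energy between the separate, relaxed molecules of the two sides at B3LYP/def2-SVP//B3LYP-D3(BJ)/def2-SVP in the gas phase. Your last entry is a reaction energy of -0.2 kcal/mol in electronic energy between the separate, relaxed molecules of the two sides at M06-2X/def2-TZVP//B3LYP-D3(BJ)/def2-SVP in the gas phase.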